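`CC(=O)[N-:4]/[N+:8](C)=[N:9]/C.[CH:2]#[CH:5]`

Bonds to make: N9-C2 and N4-C5, both new. N9-N8 is drawn double in the reactant and drops to a single bond in the product. C2-C5 is drawn triple on one side and double on the other. Partner A is `C/[N:9]=[N+:8](\C)[N-:4]C(C)=O`, which bears N4, N8 and N9, and partner B is `[CH:2]#[CH:5]`, which bears C2 and C5.

Now the groups on the reacting atoms. N4 carries an acetyl group and the formal negative charge. N8 carries a methyl group and the formal positive charge. N9 carries a methyl group too. C2 and C5 carry one hydrogen each and nothing else. Partner A thus brings two different nitrogen ends to the two carbons of partner B. The product is a five-membered ring of three nitrogens and two carbons, with the acetyl group and both methyl groups still on their nitrogens.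

To settle: does the path stop anywhere on the way to the ring? At the saddle point, how long are the new bonds and how far has each come? Is one of them further on, or are they level? Which pair of frontier orbitals lies closer? What does it cost to bend each partner? How high is the climb, and where does the step end?

Starting with the path, the path has a single stage. The optimised saddle point has lengths of 2.14 Å for N9-C2 and 2.15 Å for N4-C5 at the transition state. For scale, the path finishes with N9-C2 measuring 1.39 Å at the product end of the path and N4-C5 measuring 1.42 Å.

On to bond orders: the bond orders are of Wiberg's kind, in the IAO basis, at B3LYP-D3(BJ)/def2-SVP. The forming pair stands at a bond order of 0.34 for N9-C2 at the transition state and a bond order of 0.31 for N4-C5. The old bonds stand at a bond order of 1.37 for N9-N8 and a bond order of 2.55 for C2-C5. N9-C2 has made 30% of its change in bond order, and N4-C5 has made 29% of its change in bond order. At the transition state, N9-C2 and N4-C5 are about equally far along, with a synchronicity of 0.98 at the transition state. As for the place on the path, the transition state is early.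

Orbitals next: the gap from the HOMO of partner A to the LUMO of partner B at B3LYP-D3(BJ)/def2-SVP, 7.4 eV, is larger than the gap from the HOMO of partner B to the LUMO of partner A at B3LYP-D3(BJ)/def2-SVP, 5.9 eV.

Now the energies. The level is ωB97M-V/def2-TZVP//B3LYP-D3(BJ)/def2-SVP in the gas phase and the energies are given in enthalpy, unless something else is named; a barrier is counted from the separated molecules. The climb comes out as a barrier of 14.7 kcal/mol in enthalpy above the separated molecules at ωB97M-V/def2-TZVP//B3LYP-D3(BJ)/def2-SVP in the gas phase.

And the cost of bending? The electronic distortion energy of partner A at B3LYP-D3(BJ)/def2-SVP in the gas phase, 7.6 kcal/mol, and that of partner B, 8.6 kcal/mol, are about the same. Splitting the saddle point into its parts, the 7.6 kcal/mol of electronic energy to distort partner A, the 8.6 kcal/mol of electronic energy to distort partner B and the electronic interaction energy of -8.2 kcal/mol between them add up to the barrier of 8.0 kcal/mol in electronic energy above the separated molecules at B3LYP-D3(BJ)/def2-SVP in the gas phase.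

Where does the step end? The ring lies at a reaction energy of -59.2 kcal/mol in enthalpy between the separate, relaxed molecules of the two sides at ωB97M-V/def2-TZVP//B3LYP-D3(BJ)/def2-SVP in the gas phase.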